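In `CC(=O)[N-:6][N+:8](C)=[CH2:5].C/[CH:1]=[CH:4]/[N+](=O)[O-]>>CC(=O)[N:6]1[N:8](C)[CH2:5][C@H:4]([N+](=O)[O-])[C@H:1]1C`, an acetyl group sits on N6 and a methyl group on N8, and C5 is a methylene end; on the alkene, a nitro group sits on C4 and a methyl group on C1. As drawn, from left to right, this step is a 1,3-dipolar cycloaddition of an azomethine imine to an alkene. The azomethine imine is `[CH2:5]=[N+:8](C)[N-:6]C(C)=O`, a chain of three atoms, C5, N8 and N6, with a double bond between C5 and N8, the formal positive charge on N8 and the formal negative charge on N6. The alkene is `C/[CH:1]=[CH:4]/[N+](=O)[O-]`, with C1 and C4 joined by a double bond and its methyl and nitro groups drawn trans across it. The product side holds one molecule, `CC(=O)[N:6]1[C@H:1](C)[C@@H:4]([N+](=O)[O-])[CH2:5][N:8]1C`. Its ring has five atoms, two of them nitrogens side by side. Two bonds are new on that side: C5-C4 forms between the methylene end and the carbon that bears the nitro group, and N6-C1 forms between the acetylated nitrogen and the carbon that bears the methyl group. C5-N8 drops to a single bond, and C4-C1 drops to a single bond. The formal charges on N6 and N8 are gone from the product. C4 and C1 are stereocentres on the product side, each with the configuration drawn. Throughout this class two molecules become one; each reaction energy is the difference between the separate, relaxed molecules of the two sides: what the product side has, less what the reactant side has; a single level serves throughout, B3LYP-D3(BJ)/def2-SVP in the gas phase, for geometries and harmonic frequencies too. For this step the calculation gives a reaction energy of -46.8 kcal/mol in electronic energy and of -42.1 kcal/mol with zero-point energy: its correction is +4.7 kcal/mol. The correction is a change in zero-point energy, the energy that every vibration keeps even at absolute zero: where two molecules join, part of their translation and rotation turns into new vibrations, which add to the product side's zero-point energy. Whatever the class, over 22,029 computed steps in which two molecules become one, the largest with 28 non-hydrogen atoms, the median of the corrections is +4.5 kcal/mol and four in five fall between +3.4 kcal/mol and +5.6 kcal/mol; so a step of no known class is estimated by its electronic reaction energy plus 4.5 kcal/mol, with 1.1 kcal/mol as the margin. That count is mostly of cycloadditions, though, and a whole class of any kind can lie outside its margin. +4.7 kcal/mol is the median correction of 238 counted steps of this one class; four in five of them lie from +4.3 kcal/mol to +5.1 kcal/mol; this step's own correction lies inside that range. To estimate the reaction energy with zero-point energy of a further step of this class, add 4.7 kcal/mol to its electronic reaction energy and allow 0.4 kcal/mol, that range's farthest reach from its median; the two margins come from how far the corrections scatter; the error of the level itself is in neither. On this step the coarser rule gives -42.3 kcal/mol against -42.1 kcal/mol computed: 0.2 kcal/mol apart, inside the coarser rule's margin of 1.1 kcal/mol. With the class's median, -46.8 kcal/mol plus 4.7 kcal/mol, the estimate for this step, -42.1 kcal/mol, meets the computed value to the tenth; on this step the class's rule is the closer of the two.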